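Start with the groups on the reacting atoms, as drawn in `[CH3:5][OH:8].c1ccc(/[N:4]=[CH:9]/c2ccco2)cc1>>[CH2:5]=[O:8].c1ccc([NH:4][CH2:9]c2ccco2)cc1`. The step drawn here, read from left to right, is an uncatalysed transfer of two hydrogens from an alcohol to an imine. The alcohol is methanol, `[CH3:5][OH:8]`: a single carbon, C5, bonded to the hydroxyl oxygen O8 and to three hydrogens. Of those three, H5 takes part in the change, and the other two remain on C5. O8 carries H8 and has C5 as its one other neighbour. The imine, `[CH:9](=[N:4]\c1ccccc1)/c1ccco1`, has its double bond between N4 and C9. N4 bears a phenyl ring, a six-membered ring of carbons, and carries no hydrogen. C9 bears one hydrogen and a furan ring, five-membered with one oxygen, joined through the ring carbon next to that oxygen. Each end of the imine double bond therefore carries a ring, and no bond inside either ring changes. Two bonds break, both of them bonds to hydrogen: H5-C5 on the carbon of the alcohol and O8-H8 on its oxygen. Two bonds form, and each takes up one of those hydrogens: H5-C9 puts H5 on the imine carbon, and H8-N4 puts H8 on the imine nitrogen. The hydrogen taken from carbon ends up on carbon, and the hydrogen taken from oxygen ends up on nitrogen. C5-O8 rises to a double bond, and C9-N4 drops to a single bond. The products are formaldehyde, `[CH2:5]=[O:8]`, and the secondary amine `c1ccc([NH:4][CH2:9]c2ccco2)cc1`, in which N4 bears the phenyl ring, the former H8 and C9, and C9 bears the furan ring and two hydrogens. Counted from the separated molecules; in this class two molecules meet at the saddle point; all at B3LYP-D3(BJ)/def2-SVP in the gas phase, the geometries and harmonic frequencies too. Added here is the change in zero-point energy, the energy that a molecule's vibrations keep even at absolute zero. 20.1 kcal/mol in electronic energy, 18.6 kcal/mol with zero-point energy: a correction of -1.5 kcal/mol. In the 76 reactions counted for this class the median correction is -1.3 kcal/mol, four in five from -2.0 kcal/mol to -0.7 kcal/mol. What to try on a further reaction of the class: take off 1.3 kcal/mol, allow a margin of 0.7 kcal/mol; at least four cases in five stayed inside that. For this reaction the median correction gives 18.8 kcal/mol, the computed barrier 18.6 kcal/mol: a gap of 0.2 kcal/mol, inside the margin.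

How often such an estimate holds was counted on some computed cases of the class; for further cases it may hold less often.

This step's electronic barrier is better taken from ωB97M-V/def2-TZVP, which on the same geometries gives 30.4 kcal/mol.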